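`CC(=O)c1cccc(-[c:5]2[n:4][s:3][c:9](=O)[o:7]2)c1>>CC(=O)c1cccc([C:5]#[N+:4][S-:3])c1.O=[C:9]=[O:7]`

`CC(C)c1cccc(-[c:5]2[n:4][s:3][c:9](=O)[o:7]2)c1>>CC(C)c1cccc([C:5]#[N+:4][S-:3])c1.O=[C:9]=[O:7]`

Each of the two reactions drawn here, read from left to right, is a loss of carbon dioxide from a 1,3,4-oxathiazol-2-one to a nitrile sulfide.

The single change between the two starting materials is one group on the benzene ring: the acetyl member carries an acetyl group where the isopropyl member carries an isopropyl group. The acetyl group is a carbonyl carbon joined to the benzene ring and to a methyl group; the isopropyl group is a carbon joined to the ring and bearing one hydrogen and two methyl groups. Each starting material is a benzene ring with two substituents, that group and a five-membered ring. The heterocycle runs C5, N4, S3, C9, O7, and O7 is joined back to C5. C5 is the carbon attached to the benzene ring, and C9 is a carbonyl carbon with its own oxygen outside the heterocycle. The varied group sits meta to the heterocycle: one benzene carbon separates the ring carbon bearing that group from the ring carbon bearing C5. It stands on no atom whose bonds change and on no neighbour of such an atom. In both members two bonds break, C5-O7 and S3-C9, and no bond forms between atoms that were apart. C9 leaves with O7 and its carbonyl oxygen as carbon dioxide, and C9-O7 rises to a double bond. The other product is the nitrile sulfide, which keeps the benzene ring and the varied group: C5 is drawn triply bonded to N4, N4 carries a positive charge, and S3, bonded to N4, carries a negative charge.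

At 1.0 kcal/mol or less a gap counts as too close to call; the zero of both barriers is the reactant at its lowest located minimum; the geometries come from B3LYP-D3(BJ)/def2-SVP for both levels; electronic energy and the gas phase hold for every barrier here.

At M06-2X/def2-TZVP, the acetyl member has a barrier of 41.2 kcal/mol and the isopropyl member one of 39.8 kcal/mol; the gap is 1.4 kcal/mol, and the lower barrier is the isopropyl member's.

The acetyl member's barrier stands at 42.3 kcal/mol and the isopropyl member's at 40.8 kcal/mol at ωB97M-V/def2-TZVP; the isopropyl member's is the lower by 1.5 kcal/mol.

The barriers move by +1.1 kcal/mol for the acetyl member and by +1.0 kcal/mol for the isopropyl member between M06-2X/def2-TZVP and ωB97M-V/def2-TZVP; taken as the isopropyl member's barrier less the acetyl member's, the gap is -1.4 kcal/mol at M06-2X/def2-TZVP and -1.5 kcal/mol at ωB97M-V/def2-TZVP, a move of 0.1 kcal/mol.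

Among 189 counted pairs that 157 reactions of the class form, the sizes of the moves have these medians: 1.1 kcal/mol for a barrier, 0.1 kcal/mol for a gap; for eight of ten gaps the move is 0.3 kcal/mol or less; where the gap is called at M06-2X/def2-TZVP, in 97 pairs, the order holds at ωB97M-V/def2-TZVP in 96, turns in none and is too close to call in 1; this pair is among those counted.

Should a further pair of this class come up, the gap at M06-2X/def2-TZVP carries over to ωB97M-V/def2-TZVP as it is, within 0.3 kcal/mol in eight cases of ten; the barriers themselves move at least twice as far: 1.1 kcal/mol in the median against 0.1 kcal/mol; the 0.3 kcal/mol comes from the spread of the gaps' moves and holds nothing of the error of either level.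

The gap of this pair moves by 0.1 kcal/mol, which lies within the 0.3 kcal/mol of eight in ten; the pair's order holds: the isopropyl member has the lower barrier at M06-2X/def2-TZVP and at ωB97M-V/def2-TZVP.

How often such an estimate holds was counted on some computed cases of the class; for further cases it may hold less often.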